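Student: How high does the barrier come out when `CCCN` hands a hydrogen and an ethyl group to `NC(=O)O`, and what does the saddle point look like?

Tutor: Let me begin with someone who saw only the drawn structures. The forecaster pictured a single group transfer through a six-membered ring. The forecaster reasoned that severing a carbon-carbon single bond would be the costly part. It reasoned further that the amino and hydroxyl groups on the carbonyl carbon would make that carbon a poor partner for an incoming alkyl group. The forecaster thought that the migrating primary carbon would find no support while partly detached, so the barrier was expected to be very high. The forecaster also argued that a product side unfavourable in energy should put the saddle point near the products. The hydrogen was therefore expected to sit closer to the oxygen than to the nitrogen, with the nitrogen-hydrogen bond expected to be stretched.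

Now read the structures yourself. The whole step is `N[C:8](O)=[O:3].C[CH2:7][CH2:2][NH2:1]>>[NH:1]=[CH2:2].C[CH2:7][C:8](N)(O)[OH:3]`. Between the reactants and the products, C7-C8 forms and H1-O3 forms, while C2-C7 breaks and N1-H1 breaks. C2-N1 rises to a double bond, and C8-O3 drops to a single bond. The six reacting atoms N1, C2, C7, C8, O3 and H1 make up the ring at the transition state. The products are `C=N` and `CCC(N)(O)O`.

What does that ring look like in the calculation? It gives C7-C8 at 2.15 Å and H1-O3 at 1.56 Å and C2-C7 at 2.45 Å and N1-H1 at 1.07 Å at the transition state. To judge how much each bond has changed we need a yardstick: by bond order is meant the Wiberg bond order in the IAO basis, by charge the IAO charge, at B3LYP-D3(BJ)/def2-SVP on the data set's geometries. On the two carbon-carbon bonds: C2-C7 has made 72% of its change in bond order at the transition state, and C7-C8 has made 46% of its change in bond order. On the two bonds to the hydrogen: N1-H1 has made 24% of its change in bond order, and H1-O3 has made 21% of its change in bond order. For the ring as a whole, the four forming and breaking bonds have made 41% of their change in bond order on average. The two bonds that change in order only are also worth a look, and the calculation gives a bond order of 1.58 for C2-N1 and a bond order of 1.43 for C8-O3. For the carbon that is handed over it gives -0.42 e on C7, and for the carbon that receives it 0.53 e on C8.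

With the geometry in hand we can turn to the energies, and a convention comes with them: barriers are counted from the separate reactants, each as the data set optimised it on its own; unless something else is named they are given in electronic energy, in the gas phase, at B3LYP-D3/TZVP. The energies are the RGD1 data set's own, at B3LYP-D3/TZVP; the set assigned the saddle point to this reaction with a trained classifier and reports no path followed from it at a DFT level; bond orders and charges are ours, at B3LYP-D3(BJ)/def2-SVP on the data set's geometries. For the forward direction the calculation gives a 76.1 kcal/mol barrier in electronic energy at B3LYP-D3/TZVP in the gas phase (above the separate reactants, each as the data set optimised it on its own). Between the two sides it gives a reaction energy of 26.1 kcal/mol in electronic energy at B3LYP-D3/TZVP in the gas phase (between the molecules of the two sides, each as the data set optimised it on its own). For the way back it gives a 50.0 kcal/mol reverse barrier in electronic energy at B3LYP-D3/TZVP in the gas phase (above the separate products, each as the data set optimised it on its own).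

That leaves the verdicts, item by item. On the height of the barrier: the blind forecast of 68.0 kcal/mol for the barrier in electronic energy at B3LYP-D3/TZVP in the gas phase (above the separate reactants, each as the data set optimised it on its own) came out 8.1 kcal/mol too low. On where the saddle point stands between the two sides: the blind forecast that the transition state would be late does not hold: the transition state is central. On the new bond to oxygen: the blind forecast of 1.18 Å for H1-O3 at the transition state came out 0.38 Å too short. On the bond that the hydrogen gives up: the forecast of 1.35 Å for N1-H1 came out 0.28 Å too long.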